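A: In `COc1ccc([C:1]#[C:4][C@@H:7](C)[O:5][CH:2]=[CH2:6])cc1>>COc1ccc([C:1]([CH2:6][CH:2]=[O:5])=[C:4]=[CH:7]C)cc1`, C1 bears the para-methoxyphenyl ring and is joined to C4 by the alkyne. C7 bears a methyl group and a hydrogen, and O5 joins C7 to the vinyl carbons C2 and C6. C6 is a methylene end.

B: And what has to change between the two sides?

A: C6-C1 forms and O5-C7 breaks. C2-O5 rises to a double bond, which makes C2 the aldehyde carbon. C6-C2 drops to a single bond, C1-C4 drops from a triple to a double bond, and C7-C4 rises to a double bond.

As drawn, from left to right, this step is a propargyl Claisen-type [3,3]-sigmatropic rearrangement to an allene.

In the computed transition state, the group on the carbon losing its bond to oxygen is pseudo-equatorial: seen along the breaking bond, it lies farther than that carbon's hydrogen from the carbon beyond the oxygen; the pseudo-axial arrangement was not computed, so this barrier is that of the pseudo-equatorial arrangement alone and is not shown to be the reaction's lowest.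

B: What would one expect from the structures alone?

A: The forecaster reasoned that no intermediate should form and that the electrons would move around the ring in a single event. So it expected one stage. The forecaster judged O5-C7 to be the weakest link. Its cleavage would leave positive character spread over C1 and the aryl ring, and the oxygen side would carry negative character. The methoxy group should help by donating into the ring. So the forecaster expected O5-C7 to run ahead of C6-C1.

B: And the position of the saddle point?

A: An aldehyde carbonyl replacing an enol ether should give a large driving force, so the transition state should not be late. Partial charge separation should also keep it from being very early. The forecaster expected a central transition state. It also expected the aryl group on C1 to lower the barrier of a neutral shift.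

B: Follow the path, then. The level is B3LYP-D3(BJ)/def2-SVP in the gas phase and the energies are given in electronic energy, unless something else is named; a barrier is counted from the minimum at the reactant end of the path. By bond order is meant the Wiberg bond order in the IAO basis.

A: Take C6-C1 and O5-C7: 25% into the stretch of the path in which the bonds change, the electronic energy at B3LYP-D3(BJ)/def2-SVP in the gas phase stands at 23.6 kcal/mol above the minimum at the reactant end of the path; C6-C1 is 2.47 Å long (bond order 0.14), O5-C7 is 1.78 Å long (0.59).

B: Where does the transition state lie?

A: The transition state comes at 39% of the stretch of the path in which the bonds change. The blind forecast that the transition state would be central holds: judged by how far the bond changes have come at the transition state, 42% on average (under 40% early, over 60% late), the transition state is central; the per cent of the stretch says where it lies on the way, which is another measure.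

B: Do the two bonds change together or one after the other?

A: O5-C7 is half changed at 34% of the stretch of the path in which the bonds change, and C6-C1 is half changed at 56% of that stretch. The blind forecast that O5-C7 would change before C6-C1 along the path holds: along the path O5-C7 changes before C6-C1.

B: In how many stages?

A: The forecast that the path would run in one stage holds: along the path the bonds change in one stage.

B: How high is the barrier?

A: The calculation gives a barrier of 32.2 kcal/mol in electronic energy above the minimum at the reactant end of the path at ωB97M-V/def2-TZVP//B3LYP-D3(BJ)/def2-SVP in the gas phase. The path itself has a barrier of 26.0 kcal/mol in electronic energy above the minimum at the reactant end of the path at B3LYP-D3(BJ)/def2-SVP in the gas phase. The blind forecast of 27.0 kcal/mol for the barrier in electronic energy above the minimum at the reactant end of the path at B3LYP-D3(BJ)/def2-SVP in the gas phase came out 1.0 kcal/mol too high, which counts as a hit.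

B: And C6-C1 and O5-C7 further on?

A: 75% into the stretch of the path in which the bonds change, the electronic energy at B3LYP-D3(BJ)/def2-SVP in the gas phase stands at 10.8 kcal/mol above the minimum at the reactant end of the path; C6-C1 is 1.83 Å long (bond order 0.75), O5-C7 is 2.26 Å long (0.09). The point at 75% of that stretch is not the path's end: its energy stands 30.4 kcal/mol above the minimum at the product end of the path. The step has a reaction energy in electronic energy between the minima at the two ends of the path at B3LYP-D3(BJ)/def2-SVP in the gas phase that comes to -19.6 kcal/mol.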